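Question: in the step `N#CC1=C(N2C([C@H](NC(=O)/C(c3nc(sc3)N)=N/OC)CN2C1)=O)[C@@]([O-:5])([NH+:9]1CCCC1)OC.[nH:8]1cccc[c:7]1=[O:4]>>C1C(C#N)=C([C@]([N:9]2CCCC2)([OH:5])OC)N2N1C[C@@H](NC(/C(c1nc(N)sc1)=N/OC)=O)C2=O.c1[c:7]([OH:4])[n:8]ccc1`, which bonds change, how do they look at the saddle point, and how high does the barrier lie?

In the substrate, O5 carries the formal negative charge and N9 the formal positive charge, and both sit on one tetrahedral carbon. That carbon also bears a methoxy group and a ring carbon whose double-bond partner holds the cyano group. N9 is a ring nitrogen and carries H9. In the pyridone, N8 carries H8 and stands next to C7, and C7 bears O4 as a carbonyl oxygen. On the product side, O5 bears the former H8, N9 is a neutral ring nitrogen, N8 carries no hydrogen and O4 bears the former H9. O4-C7 is drawn double in the pyridone and single in the product. O5-H8 and H9-O4 form, and N9-H9 and N8-H8 break. In kind, the step is a proton relay by way of 2-pyridone which converts a zwitterionic tetrahedral adduct into the neutral form.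

H8 changes partner from N8 to O5, and H9 from N9 to O4. Which of the two breaking bonds has stretched further at the transition state, and which of the two forming bonds is nearer its final length? For the breaking bonds, the computed structure has N9-H9 at 1.05 Å at the start of the path and N8-H8 at 1.05 Å in the path's first minimum. N8-H8 at the saddle point, 1.34 Å, is longer than N9-H9, 1.12 Å. H9-O4 at the saddle, 1.44 Å, is longer than O5-H8, 1.15 Å. The forming bonds measure O5-H8 at 0.99 Å at the product end of the path and H9-O4 at 1.00 Å at the end of the path.

And how much bonding does each of these atom pairs share at the saddle point? Bond orders are Wiberg's, computed with GFN2-xTB. Around H8 the saddle point has a bond order of 0.49 for O5-H8 at the saddle point and a bond order of 0.37 for N8-H8. Around H9 it has a bond order of 0.23 for H9-O4 and a bond order of 0.65 for N9-H9. At the carbonyl carbon the saddle point shows a bond order of 1.36 for O4-C7.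

How high is this step? For the energies, barriers count from the minimum on the reactant side, in gas-phase electronic energy, unless noted; in that minimum the molecules lie together as one complex. Both energies and geometries were computed with OrbMol v2 (a neural network potential). The calculation finds a barrier of 4.7 kcal/mol. Where does the step finish? For the two sides of the step, the computed figure is a reaction energy that comes to -2.7 kcal/mol from the first minimum to the last, the products lying together as one complex. One initial conformer stands behind the barrier. The potential mimics ωB97M-V in def2-TZVPD. One shift fitted to DFT on like steps lowered the energy of the saddle point by three tenths of a kcal/mol.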